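`CO[C:9]1=[N:8][C@H:4](O[Si](C)(C)C)[CH2:6]1`

As drawn, the reactant is a four-membered ring of C9, N8, C4 and C6. C9 carries the methoxy group and is double-bonded to N8. C4 carries one hydrogen and the trimethylsilyloxy group, and it is bonded to N8 and to C6. C6 is a methylene bonded to C4 and to C9. The step under discussion is `CO[C:9]1=[N:8][C@H:4](O[Si](C)(C)C)[CH2:6]1>>CO[C:9](/[N:8]=[CH:4]/O[Si](C)(C)C)=[CH2:6]`. The step drawn here, read from left to right, is a four-electron ring opening of a 1-azetine. Across the arrow, C6-C4 breaks and the ring is gone. C6-C9 rises to a double bond, and N8-C4 rises to a double bond as well, while C9-N8 drops to a single bond. The methoxy group stays on C9 and the trimethylsilyloxy group stays on C4. The product is an open chain that runs from the methylene C6 through C9 and N8 to C4.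

How high is the barrier of this step, and how far does that number differ from level to level? The saddle point and the minima on both sides were optimised at B3LYP-D3(BJ)/def2-SVP, in gas phase. Every other level in this discussion is a single point on those geometries. What is said here concerns this one saddle point alone, and which level is right stays an open matter.

Barriers are counted from the reactant at its lowest located minimum; unless something else is named they are given in electronic energy, in the gas phase, at B3LYP-D3(BJ)/def2-SVP. One companion level keeps the basis set of the optimisation, and going from B3LYP-D3(BJ)/def2-SVP to B3LYP/def2-SVP//B3LYP-D3(BJ)/def2-SVP, in electronic energy in the gas phase, moves the barrier, counted from the reactant at its lowest located minimum, by 0.8 kcal/mol, which counts as about the same. A second companion changes the basis set alone, and going from B3LYP-D3(BJ)/def2-SVP to B3LYP-D3(BJ)/6-31G(d)//B3LYP-D3(BJ)/def2-SVP, in electronic energy in the gas phase, raises the barrier, counted from the reactant at its lowest located minimum, by 1.1 kcal/mol. The two remaining levels change functional and basis set alike. For the one, going from B3LYP-D3(BJ)/def2-SVP to PBE0-D3(BJ)/def2-TZVP//B3LYP-D3(BJ)/def2-SVP, in electronic energy in the gas phase, raises the barrier, counted from the reactant at its lowest located minimum, by 2.5 kcal/mol. For the other, going from B3LYP-D3(BJ)/def2-SVP to ωB97X-D/6-311+G(d,p)//B3LYP-D3(BJ)/def2-SVP, in electronic energy in the gas phase, raises the barrier, counted from the reactant at its lowest located minimum, by 4.5 kcal/mol. With the shifts in place, the barriers themselves can stand in the same sequence of levels, and keeping the structures of the saddle point and of the minima on both sides as B3LYP-D3(BJ)/def2-SVP gave them, the barrier in electronic energy above the reactant at its lowest located minimum in the gas phase is 23.2 kcal/mol at B3LYP-D3(BJ)/def2-SVP, 24.0 kcal/mol at B3LYP/def2-SVP, 24.3 kcal/mol at B3LYP-D3(BJ)/6-31G(d), 25.7 kcal/mol at PBE0-D3(BJ)/def2-TZVP and 27.6 kcal/mol at ωB97X-D/6-311+G(d,p).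

What of the energy between the two ends of the step, the ring `COC1=N[C@H](O[Si](C)(C)C)C1` and the open chain `C=C(/N=C/O[Si](C)(C)C)OC`? The geometry's own level assigns this step a -10.5 kcal/mol reaction energy in electronic energy between the separate, relaxed molecules of the two sides at B3LYP-D3(BJ)/def2-SVP in the gas phase. Beside it stand a -10.5 kcal/mol reaction energy in electronic energy between the separate, relaxed molecules of the two sides at B3LYP/def2-SVP//B3LYP-D3(BJ)/def2-SVP in the gas phase and a -8.0 kcal/mol reaction energy in electronic energy between the separate, relaxed molecules of the two sides at B3LYP-D3(BJ)/6-31G(d)//B3LYP-D3(BJ)/def2-SVP in the gas phase. The two remaining levels give a -4.9 kcal/mol reaction energy in electronic energy between the separate, relaxed molecules of the two sides at PBE0-D3(BJ)/def2-TZVP//B3LYP-D3(BJ)/def2-SVP in the gas phase and a -4.1 kcal/mol reaction energy in electronic energy between the separate, relaxed molecules of the two sides at ωB97X-D/6-311+G(d,p)//B3LYP-D3(BJ)/def2-SVP in the gas phase.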